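`CC(C)(c1cccc(Cl)c1)[C:9]#[CH:4].C[B:1](Cl)[Cl:6]`

The bonds to make are C9-B1 and C4-Cl6, and the bond to break is B1-Cl6, in the step `CC(C)(c1cccc(Cl)c1)[C:9]#[CH:4].C[B:1](Cl)[Cl:6]>>CC(C)(c1cccc(Cl)c1)/[C:9](=[CH:4]/[Cl:6])[B:1](C)Cl`. As drawn, from left to right, this step is a haloboration of an alkyne, boron and the halogen adding to one side over four centres. I read the left side now. C4 is the alkyne end that carries the hydrogen. C9 is the other alkyne carbon, and it is joined to a carbon with two methyl groups and a chlorinated benzene ring. B1 holds a methyl group and two chlorines, and Cl6 is one of those chlorines. On the right, C9 holds B1, C4 holds Cl6, and B1 keeps its methyl group and the other chlorine. C9-C4 is drawn triple on the left and double on the right.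

So I have two ends and a saddle point between them. I want its height, and that opens several questions. From which zero do I count? What happens to the number when I keep the geometry and swap the method? What does a continuum solvent do to it? Where does the step end? I take them in turn, and I fix a convention now.

Unless something else is named, barriers are counted from the separated molecules and given in electronic energy, in the gas phase, at ωB97M-V/def2-TZVP//B3LYP-D3(BJ)/def2-SVP. On that footing the step has a barrier of 19.0 kcal/mol above the separated molecules, in electronic energy at ωB97M-V/def2-TZVP//B3LYP-D3(BJ)/def2-SVP in the gas phase.

That is one number. Now the zero. The two molecules also form a complex, and that minimum sits at the reactant end of the path. It is a starting point of its own. From there the step has a barrier of 25.1 kcal/mol above the complex of the two partners, in electronic energy at ωB97M-V/def2-TZVP//B3LYP-D3(BJ)/def2-SVP in the gas phase.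

I go to the method of the geometries and compare the two zeros head on. Counted from the complex of the two partners the barrier in electronic energy at B3LYP-D3(BJ)/def2-SVP in the gas phase is 8.7 kcal/mol higher than counted from the separated molecules. One caution: in a basis of this size each partner borrows the other's basis functions once the two are close, which lowers the complex and the transition state by a few kcal/mol against the separated molecules (basis-set superposition).

Next comes the method. I hold all the structures fixed and swap only the energy calculation. The barrier in electronic energy above the separated molecules in the gas phase, always with the saddle point and the minima on both sides as optimised at B3LYP-D3(BJ)/def2-SVP, comes to 15.1 kcal/mol at B3LYP-D3(BJ)/def2-SVP, 17.6 kcal/mol at M06-2X/6-31G(d), 21.2 kcal/mol at M06-2X/def2-TZVP and 19.0 kcal/mol at ωB97M-V/def2-TZVP. Now I take the shifts against the geometry's own method, one at a time. With B3LYP-D3(BJ)/def2-SVP as the reference, M06-2X/6-31G(d)//B3LYP-D3(BJ)/def2-SVP gives a barrier, counted from the separated molecules, that is 2.5 kcal/mol higher, in electronic energy in the gas phase. Then the other one. With B3LYP-D3(BJ)/def2-SVP as the reference, M06-2X/def2-TZVP//B3LYP-D3(BJ)/def2-SVP gives a barrier, counted from the separated molecules, that is 6.1 kcal/mol higher, in electronic energy in the gas phase.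

Last comes the medium. I have two solvents and two continuum models, which makes four shifts. At B3LYP-D3(BJ)/def2-SVP, in electronic energy, a conductor-like polarizable continuum model of acetonitrile in place of the gas phase lowers the barrier, counted from the separated molecules, by 2.7 kcal/mol. The second model of that solvent comes next. At B3LYP-D3(BJ)/def2-SVP, in electronic energy, the SMD (solvation model based on density) continuum model of acetonitrile in place of the gas phase lowers the barrier, counted from the separated molecules, by 2.4 kcal/mol. Now I turn to the other solvent. At B3LYP-D3(BJ)/def2-SVP, in electronic energy, a conductor-like polarizable continuum model of toluene in place of the gas phase lowers the barrier, counted from the separated molecules, by 1.3 kcal/mol. I finish the set with its second model. At B3LYP-D3(BJ)/def2-SVP, in electronic energy, the SMD (solvation model based on density) continuum model of toluene in place of the gas phase moves the barrier, counted from the separated molecules, by 0.6 kcal/mol: the two values count as about the same.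

Now the far end of the path. The step has a reaction energy of -7.5 kcal/mol between the minima at the two ends of the path, in electronic energy at ωB97M-V/def2-TZVP//B3LYP-D3(BJ)/def2-SVP in the gas phase. I also get a reaction energy of -9.0 kcal/mol between the minima at the two ends of the path, in electronic energy at B3LYP-D3(BJ)/def2-SVP in the gas phase.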